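`Cl[C:9]#[N+:2][N-:7]c1ccccc1.COC(=O)[C:4]#[N:5]`

Reading the drawing, starting at the reacting atoms: a chlorine sits on C9, a phenyl ring on N7, and on C4 the carbonyl carbon of a methyl ester group. The reaction as drawn: `Cl[C:9]#[N+:2][N-:7]c1ccccc1.COC(=O)[C:4]#[N:5]>>COC(=O)[c:4]1[n:7](-c2ccccc2)[n:2][c:9](Cl)[n:5]1`. The step drawn here, read from left to right, is a 1,3-dipolar cycloaddition of a nitrile imine to a cyano group. The first molecule, `Cl[C:9]#[N+:2][N-:7]c1ccccc1`, is the nitrile imine: a chain of C9, N2 and N7, with C9-N2 drawn as a triple bond, a formal plus charge on N2 and a formal minus charge on N7. The other molecule, `COC(=O)[C:4]#[N:5]`, is a methyl ester whose cyano group, C4 triple-bonded to N5, is the part that reacts. The product, `COC(=O)[c:4]1[n:5][c:9](Cl)[n:2][n:7]1-c1ccccc1`, is a neutral triazole: one ring of five atoms, three nitrogens and two carbons, with no formal charge on N2 or N7. Two bonds are new on the product side, C9-N5 and N7-C4. C9-N5 joins the chlorine-bearing carbon of the nitrile imine to the cyano nitrogen. N7-C4 joins the phenyl-bearing nitrogen to the ester-bearing carbon, which puts the phenyl ring and the ester group on neighbouring ring atoms. No bond is lost outright. C9-N2 and N5-C4 are each triple on the left; in a Kekulé drawing of the ring each is double, with one of its three links gone. Geometries, harmonic frequencies and energies are all computed at B3LYP-D3(BJ)/def2-SVP in the gas phase; the two reaction energies told here are taken between the separate, relaxed molecules of the two sides, as the product side's energy less the reactant side's; in this class two molecules become one; each species counts as an ideal gas at 1 atm, 298.15 K. In electronic energy the reaction energy is -87.8 kcal/mol, in free energy -69.4 kcal/mol: this step's correction comes to +18.4 kcal/mol. Two molecules end as one, so free motion has turned into vibration: the entropy term alone comes to +14.9 kcal/mol; zero-point energy and thermal enthalpy make up the other +3.5 kcal/mol of the correction. Leaving the class aside and counting all 22,021 computed steps in which two molecules become one, none larger than 28 non-hydrogen atoms, the correction has a median of +18.1 kcal/mol, and four in five lie between +16.1 kcal/mol and +19.7 kcal/mol; for a similar step of a class not counted here: add 18.1 kcal/mol to its electronic reaction energy; margin 2.0 kcal/mol. That count is mostly of cycloadditions, though, and a whole class of any kind can lie outside its margin, often at about 15 kcal/mol. Within the class, over 63 counted steps, the correction has its median at +19.5 kcal/mol; +18.5 kcal/mol to +20.3 kcal/mol holds four of five; the step told here stands under that range. On a further step of the class the estimate of the reaction energy in free energy is its electronic reaction energy plus 19.5 kcal/mol, give or take 1.0 kcal/mol (how far that range reaches from its median); neither margin says how accurate a reaction energy is at this level: each measures the spread of the correction. Worked on this step, the rule by the count of molecules gives -69.7 kcal/mol; computed: -69.4 kcal/mol; 0.3 kcal/mol apart, inside the count's margin of 2.0 kcal/mol. With the class's median instead, -87.8 kcal/mol plus 19.5 kcal/mol makes -68.3 kcal/mol, 1.1 kcal/mol away from the computed -69.4 kcal/mol, outside the class's margin of 1.0 kcal/mol; the nearer estimate is the coarser one.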